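Let us start with what stands on the reacting atoms. In `O=[C:2]=[CH:6]F` the carbon C2 carries the carbonyl oxygen and is doubly bonded to C6, which bears the fluorine and one hydrogen. In `C1C[CH:7]=[CH:3]O1` the ring oxygen sits on C3, and C7 is joined to a ring methylene group. C6-C7 forms and C2-C3 forms, so a four-membered ring closes next to the five-membered one, giving `O=[C:2]1[C@H:6](F)[C@H:7]2CCO[C@@H:3]12`.

What would one expect before any number? The forecaster reasoned that the fluorine should make the ketene a stronger electrophile. It thought the cyclic enol ether would be a strong donor, so the climb was expected to be easier than for a plain alkene with the parent ketene. For the reaction energy, the forecaster argued that turning two pi bonds into two sigma bonds and giving up the cumulated system should release energy, and that the small ring would take some of it back.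

Now we need a convention: what follows is electronic energy at ωB97M-V/def2-TZVP on geometries from B3LYP-D3(BJ)/def2-SVP in the gas phase wherever nothing else is named, with each barrier counted from the separated molecules. For this saddle point we write down a barrier in electronic energy above the separated molecules at ωB97M-V/def2-TZVP//B3LYP-D3(BJ)/def2-SVP in the gas phase that comes to 15.8 kcal/mol. On the height of the climb, the blind forecast of 15.0 kcal/mol for the barrier in electronic energy above the separated molecules at ωB97M-V/def2-TZVP//B3LYP-D3(BJ)/def2-SVP in the gas phase came out 0.8 kcal/mol too low, which counts as a hit. The blind forecast of -31.0 kcal/mol for the reaction energy in electronic energy between the separate, relaxed molecules of the two sides at ωB97M-V/def2-TZVP//B3LYP-D3(BJ)/def2-SVP in the gas phase came out 6.2 kcal/mol too high.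

We walk through the kinds of energy next. With the vibrations at rest included, going from electronic energy to electronic energy with zero-point energy at B3LYP-D3(BJ)/def2-SVP in the gas phase raises the barrier, counted from the separated molecules, by 1.5 kcal/mol. One step on, going from electronic energy to enthalpy at B3LYP-D3(BJ)/def2-SVP in the gas phase moves the barrier, counted from the separated molecules, by 0.6 kcal/mol, which counts as about the same. The free energy is a different matter: going from electronic energy to free energy (harmonic, 1 atm) at B3LYP-D3(BJ)/def2-SVP in the gas phase raises the barrier, counted from the separated molecules, by 14.4 kcal/mol. The treatment of low modes after Grimme places each vibration's entropy between that of a harmonic oscillator and that of a free rotor, the closer to the rotor the softer the vibration, while zero-point energy and enthalpy stay harmonic. With it we obtain a barrier in free energy (low modes after Grimme, 1 atm) above the separated molecules at ωB97M-V/def2-TZVP//B3LYP-D3(BJ)/def2-SVP in the gas phase that comes to 30.2 kcal/mol. Changing the standard state, the board shows a barrier in free energy (harmonic, 1 M) above the separated molecules at ωB97M-V/def2-TZVP//B3LYP-D3(BJ)/def2-SVP in the gas phase that comes to 28.3 kcal/mol.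

Then the levels of theory: on the geometries optimised at B3LYP-D3(BJ)/def2-SVP, the saddle point's and those of the minima on both sides, the barrier in electronic energy above the separated molecules in the gas phase comes to 10.8 kcal/mol at B3LYP-D3(BJ)/def2-SVP, 13.1 kcal/mol at M06-2X/6-31G(d), 8.9 kcal/mol at PBE0-D3(BJ)/def2-TZVP and 15.8 kcal/mol at ωB97M-V/def2-TZVP. The medium comes at the end of our round. For toluene, going from the gas phase to the SMD (solvation model based on density) continuum model of toluene at B3LYP-D3(BJ)/def2-SVP, in electronic energy, lowers the barrier, counted from the separated molecules, by 2.4 kcal/mol. For acetonitrile, going from the gas phase to the SMD (solvation model based on density) continuum model of acetonitrile at B3LYP-D3(BJ)/def2-SVP, in electronic energy, lowers the barrier, counted from the separated molecules, by 5.0 kcal/mol.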